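I start with the drawn structures. The diene is `[CH2:1]=[CH:5][C:4](=[CH2:9])C1CC1`. C1 and C9 are its two methylene ends. C4 carries a cyclopropyl group, C5 carries only hydrogen. The partner is `C[N:2]=[O:3]`, a methyl group on N2, and N2 doubly bonded to O3.

Now the product, `C[N:2]1[CH2:9][C:4](C2CC2)=[CH:5][CH2:1][O:3]1`. I trace its ring: N2, C9, C4, C5, C1, O3. So the end next to the cyclopropyl-bearing carbon goes to nitrogen. C9-N2 forms. C1-O3 forms. That makes two new bonds. Inside the diene, C9-C4 drops to a single bond, C5-C1 drops to a single bond, and C4-C5 rises to a double bond. N2-O3 drops to a single bond. The cyclopropyl ring and the methyl group stay as drawn. At the saddle point the reacting atoms form a ring of six, and its shape is exo.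

I commit to that as the step. What is still open? How high is the barrier? And does one saddle point give one number, or does the number depend on how the energy is evaluated?

I fix the convention before any energy: the level is ωB97M-V/def2-TZVP//B3LYP-D3(BJ)/def2-SVP in the gas phase and the energies are given in electronic energy, unless something else is named; a barrier is counted from the separated molecules.

For this cycloaddition the calculation finds a barrier in electronic energy above the separated molecules at ωB97M-V/def2-TZVP//B3LYP-D3(BJ)/def2-SVP in the gas phase that comes to 20.8 kcal/mol.

That is one reading. What do other levels give on unchanged geometries? I set them side by side: keeping the structures of the saddle point and of the minima on both sides as B3LYP-D3(BJ)/def2-SVP gave them, the barrier in electronic energy above the separated molecules in the gas phase is 10.2 kcal/mol at B3LYP-D3(BJ)/def2-SVP, 15.8 kcal/mol at B3LYP/6-31G(d), 19.0 kcal/mol at M06-2X/6-311+G(d,p), 18.4 kcal/mol at ωB97X-D/6-311+G(d,p) and 20.8 kcal/mol at ωB97M-V/def2-TZVP.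

Next I take each shift against the geometry's own level, one at a time. The plain hybrid comes up: going from B3LYP-D3(BJ)/def2-SVP to B3LYP/6-31G(d)//B3LYP-D3(BJ)/def2-SVP, in electronic energy in the gas phase, raises the barrier, counted from the separated molecules, by 5.6 kcal/mol. I move on to the next functional: going from B3LYP-D3(BJ)/def2-SVP to M06-2X/6-311+G(d,p)//B3LYP-D3(BJ)/def2-SVP, in electronic energy in the gas phase, raises the barrier, counted from the separated molecules, by 8.8 kcal/mol. One remains: going from B3LYP-D3(BJ)/def2-SVP to ωB97X-D/6-311+G(d,p)//B3LYP-D3(BJ)/def2-SVP, in electronic energy in the gas phase, raises the barrier, counted from the separated molecules, by 8.2 kcal/mol.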